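Read from the drawing, `Fc1ccc([C:3]#[N+:7][O-:9])cc1.COC[C:8]#[CH:4]>>COC[c:8]1[c:3](-c2ccc(F)cc2)[n:7][o:9][cH:4]1`, the groups at the reacting atoms are these: C3 carries a fluorophenyl ring, with the fluorine para to C3; C8 carries a methoxymethyl group, whose ether oxygen stands one methylene away from C8; C4 is the terminal alkyne carbon and bears a hydrogen; N7 and O9 carry no group.

As drawn, from left to right, this step is a 1,3-dipolar cycloaddition of a nitrile oxide to an alkyne.

Two molecules stand on the left. The nitrile oxide `[O-:9][N+:7]#[C:3]c1ccc(F)cc1` has its reacting atoms in a chain, with C3 triply bonded to N7 and N7 singly bonded to O9, and it bears a formal positive charge on N7 and a formal negative charge on O9. The alkyne `[CH:4]#[C:8]COC` is a methyl propargyl ether, with its triple bond between C8 and C4. One molecule stands on the right: `COCc1conc1-c1ccc(F)cc1`, an isoxazole, a ring of five atoms that carries no formal charge.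

Two bonds are new on the product side. C3-C8 forms, joining the nitrile oxide carbon to the internal alkyne carbon. O9-C4 forms, joining the oxygen to the terminal alkyne carbon. What is gone from the drawing is the pair of triple bonds: C3-N7 and C8-C4 are triple on the left and ring bonds on the right. As drawn, the fluorophenyl ring and the methoxymethyl group stand on adjacent ring atoms, C3 and C8, and the ring hydrogen stands on C4, next to O9.

The geometries, the harmonic frequencies and the energies all come from one level, B3LYP-D3(BJ)/def2-SVP in the gas phase; both reaction energies are taken between the separate, relaxed molecules of the two sides, the reactant side's energy being taken off the product side's; the class is one in which two molecules become one; 298.15 K, every species an ideal gas at 1 atm. The electronic reaction energy of this step, -83.3 kcal/mol, becomes -64.5 kcal/mol in free energy: the correction amounts to +18.8 kcal/mol. Two molecules end as one, so free motion has turned into vibration: the entropy term alone comes to +15.1 kcal/mol; beside the entropy term stands +3.7 kcal/mol of zero-point energy and thermal enthalpy. Over 22,021 computed steps of every class in which two molecules become one (up to 28 non-hydrogen atoms), around a median of +18.1 kcal/mol, four in five of the corrections lie from +16.1 kcal/mol to +19.7 kcal/mol; for a step whose class is not counted, that gives: electronic reaction energy plus 18.1 kcal/mol, margin 2.0 kcal/mol. The margin is too narrow for some kinds of joining, though, whose correction is only about 15 kcal/mol. Set apart as this class, 231 counted steps show a median correction of +18.6 kcal/mol, with +17.1 kcal/mol to +20.4 kcal/mol for four in five; this step lies inside that range. The class's rule gives a further step's reaction energy in free energy as its electronic reaction energy plus 18.6 kcal/mol, give or take 1.8 kcal/mol (how far that range reaches from its median); the two margins come from how far the corrections scatter; the error of the level itself is in neither. For this step the coarser estimate is -65.2 kcal/mol, the computed value -64.5 kcal/mol: 0.7 kcal/mol away, inside the coarser rule's margin of 2.0 kcal/mol. With the class's median instead, -83.3 kcal/mol plus 18.6 kcal/mol makes -64.7 kcal/mol, 0.2 kcal/mol away from the computed -64.5 kcal/mol, inside the class's margin of 1.8 kcal/mol; on this step the class's rule is the closer of the two.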